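Start with the ring as drawn, `O=[C:3]1[O:5][CH:8](O)[CH2:9]1`. It is a four-membered lactone. C3 is the carbonyl carbon, O5 the ring oxygen next to it, C8 the ring carbon that carries a hydroxyl group and a hydrogen, and C9 the methylene carbon that links C8 back to C3. C8 therefore has two oxygen atoms on it, O5 and the hydroxyl oxygen, while C9 has only carbon neighbours in the ring.

Such a ring can split into two pieces in two ways. In path 1, `O=[C:3]1[O:5][CH:8](O)[CH2:9]1>>O[CH:8]=[O:5].O=[C:3]=[CH2:9]`, C8-C9 breaks and C3-O5 breaks. C3 and C9 leave as `C=C=O`, and C8 with O5 and the hydroxyl group leaves as `O=CO`. In path 2, `O=[C:3]1[O:5][CH:8](O)[CH2:9]1>>O[CH:8]=[CH2:9].O=[C:3]=[O:5]`, C9-C3 breaks and C8-O5 breaks. C3 and O5 go off as `O=C=O`, and C8 and C9 stay joined as `C=CO`. In each path the reacting atoms form a ring of four atoms at the transition state.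

From the structures alone, the forecaster reasoned that path 2 should gain from releasing a very stable small fragment. It thought that the bond from C8 to the ring oxygen would stretch ahead of the other, and that positive character would then build on C8. The forecaster argued that the hydroxyl group on that same carbon would steady this charge with its lone pair, while the departing fragment would carry the negative charge. For path 1 the forecaster judged that making the cumulated double-bond fragment should be costly. It reasoned that cutting a bond between two saturated carbons would be the harder task, and that the hydroxyl group would give no such direct help there. The forecaster expected that path 2 would have the clearly lower barrier.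

A word on conventions: barriers are counted from the minimum at the reactant end of the path; unless something else is named they are given in electronic energy, in the gas phase, at ωB97M-V/def2-TZVP//B3LYP-D3(BJ)/def2-SVP. On the ranking of the two paths, the blind forecast that path 2 would have the lower barrier holds: the barrier in electronic energy above the minimum at the reactant end of the path at ωB97M-V/def2-TZVP//B3LYP-D3(BJ)/def2-SVP in the gas phase on path 1, 44.8 kcal/mol, is higher than that on path 2, 33.1 kcal/mol. As for the size of the difference, the blind forecast of 12.0 kcal/mol for the gap by which path 2 would lie below the other, both barriers taken in electronic energy above the minimum at the reactant end of the path at ωB97M-V/def2-TZVP//B3LYP-D3(BJ)/def2-SVP in the gas phase, came out 0.3 kcal/mol too large, which counts as a hit.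

Set side by side in the calculation, the barrier in electronic energy above the minimum at the reactant end of the path at ωB97M-V/def2-TZVP//B3LYP-D3(BJ)/def2-SVP in the gas phase of path 2 lies 11.7 kcal/mol below that of path 1. On that footing, path 2 is favoured over path 1, of the paths computed. The two ends of each path can be compared as well: the reaction energy in electronic energy between the minima at the two ends of the path at ωB97M-V/def2-TZVP//B3LYP-D3(BJ)/def2-SVP in the gas phase on path 2, -8.7 kcal/mol, is lower than that on path 1, 10.5 kcal/mol.

Now to the transition states themselves. For what comes next, bond orders are Wiberg bond orders in the IAO basis and charges are IAO charges, at B3LYP-D3(BJ)/def2-SVP. Along both routes, the transition state is central in both paths. Within path 1, C8-C9 stands at 63% of its change in bond order at the transition state of path 1, and C3-O5 stands at 48% of its change in bond order. Within path 2, C8-O5 stands at 82% of its change in bond order at the transition state of path 2, and C9-C3 stands at 34% of its change in bond order. The computed sequence is plain here: at the transition state of path 2, C8-O5 is further along than C9-C3.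

The charges on the ring atoms are the remaining point. The saddle point of path 1 carries a charge of 0.38 e on C8 at the transition state of path 1 and a charge of 0.46 e on C3. That of path 2 carries a charge of 0.28 e on C8 at the transition state of path 2 and a charge of 0.56 e on C3. For the methylene carbon, the charge on C9 at the transition state of path 2, -0.42 e, is more positive than that at the transition state of path 1, -0.49 e. For the ring oxygen, the charge on O5 at the transition state of path 1, -0.41 e, is more positive than that at the transition state of path 2, -0.54 e. Does the charge on O5 go along with the barrier in this pair?

In this pair the lower barrier in electronic energy above the minimum at the reactant end of the path at ωB97M-V/def2-TZVP//B3LYP-D3(BJ)/def2-SVP in the gas phase goes with the more negative charge on O5 at the transition state.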